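`CC(C)(C)[N:1]=[N+:2]=[N-:6].COC[CH:9]=[CH2:5]>>COC[C@H:9]1[N:6]=[N:2][N:1](C(C)(C)C)[CH2:5]1`

`C[Si](C)(C)[N:1]=[N+:2]=[N-:6].COC[CH:9]=[CH2:5]>>COC[C@H:9]1[N:6]=[N:2][N:1]([Si](C)(C)C)[CH2:5]1`

The pair shown is made of two reactions of a single class: from left to right as drawn, a 1,3-dipolar cycloaddition of an azide to an alkene each time.

The two reactions differ at one place: N1 carries a tert-butyl group in the tert-butyl member and a trimethylsilyl group in the trimethylsilyl member. The atom bound to N1 is a carbon in the tert-butyl member and a silicon in the trimethylsilyl member, and three methyl groups stand on it in each. On the left-hand side of each reaction are two separate molecules: an azide, with a chain of N1, N2 and N6, a formal positive charge on N2 and a formal negative charge on N6; and an alkene, whose double bond joins the terminal methylene carbon C5 to C9, the carbon that bears the methoxymethyl group. On the right-hand side is one molecule, with a five-membered ring of N1, N2, N6, C9 and C5 and no formal charges. N1-C5 and N6-C9 are new bonds. N1-N2 drops to a single bond, and C5-C9 drops to a single bond. The changed group stands directly on N1 on both sides: on the end atom of the azide chain at the left, and on the ring nitrogen that holds the new bond to C5 at the right.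

One definition serves both members: right-hand side less left-hand side, taken between the separate, relaxed molecules of the two sides; lower means further towards the negative; at 1.0 kcal/mol or less apart, two reaction energies are too close to call; the level B3LYP-D3(BJ)/def2-SVP and the gas phase are common to the four reaction energies; the structures of reactants and products were optimised once, at B3LYP-D3(BJ)/def2-SVP, and their harmonic frequencies come from that level too; each free energy is that of ideal gases at 1 atm and 298.15 K; both reactions join two molecules into one; the entropy lost with the free motion of two molecules enters only the free energy, with a plus sign.

In electronic energy the tert-butyl member shows a reaction energy of -28.3 kcal/mol, the trimethylsilyl member one of -23.6 kcal/mol, so that the tert-butyl member lies 4.7 kcal/mol lower.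

In free energy, -10.3 kcal/mol is computed as the reaction energy of the tert-butyl member, -5.8 kcal/mol as that of the trimethylsilyl member: the tert-butyl member is lower in reaction energy by 4.5 kcal/mol.

Run the trimethylsilyl member's reaction forwards and the tert-butyl member's backwards, on paper: the energy of that exchange is the trimethylsilyl member's reaction energy less the tert-butyl member's.

Between electronic energy and free energy the shifts in reaction energy are +18.0 kcal/mol for the tert-butyl member, +17.8 kcal/mol for the trimethylsilyl member; that takes the difference from +4.7 kcal/mol to +4.5 kcal/mol: a change of 0.2 kcal/mol.

For 490 pairs from 505 reactions of the class, a reaction energy shifts by 17.6 kcal/mol in the median, a difference by 0.4 kcal/mol (sizes only); eight in ten differences change by 0.7 kcal/mol at most; of 350 pairs with a lower member in electronic energy, that member is still the lower in free energy in 320, the other one in 1, and the call is too close in 29; this pair was itself counted.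

In the case of one more pair from this class, the difference in electronic energy serves as the estimate in free energy, to within 0.7 kcal/mol eight times out of ten; of the 350 ranked pairs the ranking survives in 320; single reaction energies are shifted at least twice as much, 17.6 kcal/mol against 0.4 kcal/mol in the median; the counts compare one setting with the other and give no verdict on the harmonic treatment.

For this pair the rule is off by 0.2 kcal/mol, a miss within the 0.7 kcal/mol that covers eight pairs in ten; the ranking is the same both times: the tert-butyl member lies lower in electronic energy and in free energy.

How often such an estimate holds was counted on some computed cases of the class; for further cases it may hold less often.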